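What did the forecaster have in front of it? The drawn structures, the bonds that change, the method and the medium. It had no geometry of the saddle point and no energy. I start from the same place.

The reactant is `C=[C:2](OC(=O)[CH:8]=[CH2:7])[C:5](C)=O`. An ester oxygen ties C2 to the acrylate part. C2 also carries the acetyl carbon C5 and a methylene group. The product is `C=[C:2]1OC(=O)[CH:8]1[CH2:7][C:5](C)=O`. I read off the changes. C2-C8 forms. C5-C7 forms. C2-C5 breaks. C8-C7 is drawn double in the reactant and drops to a single bond in the product. The lactone ring of the product counts four atoms as drawn. At the saddle point the reacting atoms C2, C5, C7 and C8 form a ring of four.

Now the forecast. The forecaster pictured an acyl shift coupled to a ring closure through a small cyclic array. It reasoned that such a four-electron process should be costly by its nature. It thought that the acetyl carbonyl could take up electron density, and that the ester oxygen could push density toward C2. The forecaster judged that this would ease the cost somewhat. It argued that the four-membered lactone would give no relief on the product side. From these points it expected a demanding barrier. The forecaster reasoned that one bond breaks as two form, so it expected a central transition state. It expected both forming bonds to be long there still. The forecaster assumed that the acyl group would have to swing across a longer arc, so it guessed the greater distance for C5-C7.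

I go on to the geometry. I take the ring closure to begin with. The optimised saddle point has C2-C8 at 2.03 Å at the transition state. The forecast of 2.15 Å for C2-C8 is 0.12 Å longer than the calculated value and counts as a hit. Next the acyl transfer. In the same structure I find C5-C7 at 1.77 Å. On this second distance, the forecast of 2.35 Å for C5-C7 is 0.58 Å longer than the calculated value. The bond that is given up stands as C2-C5 at 1.86 Å, against C2-C5 at 1.51 Å at the reactant end of the path.

How far has each bond come? A word on the measure comes before the answer: the charges are IAO charges and the bond orders are of Wiberg's kind, in the IAO basis, at B3LYP-D3(BJ)/def2-SVP. For the ring closure, C2-C8 stands at 33% of its change in bond order at the transition state. For the acyl transfer, C5-C7 stands at 63% of its change in bond order. For the bond to the acetyl carbon, C2-C5 stands at 46% of its change in bond order. On average the three forming and breaking bonds stand at 47% of their change in bond order. That brings me to the place of the saddle point on the path: the blind forecast that the transition state would be central holds: the saddle point is central.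

The vibration at this point is a single imaginary frequency of 866i cm-1. As for the course, the path has a single stage.

Only the energy is left. The convention goes in here: unless something else is named, an energy here is an electronic energy at M06-2X/def2-TZVP on geometries from B3LYP-D3(BJ)/def2-SVP in the gas phase, and a barrier is counted from the minimum at the reactant end of the path. The balance between the two ends is a reaction energy in electronic energy between the minima at the two ends of the path at M06-2X/def2-TZVP//B3LYP-D3(BJ)/def2-SVP in the gas phase that comes to -6.9 kcal/mol. The climb to the four-membered array comes out as a barrier of 72.2 kcal/mol in electronic energy above the minimum at the reactant end of the path at M06-2X/def2-TZVP//B3LYP-D3(BJ)/def2-SVP in the gas phase. The blind forecast of 44.0 kcal/mol for the barrier in electronic energy above the minimum at the reactant end of the path at M06-2X/def2-TZVP//B3LYP-D3(BJ)/def2-SVP in the gas phase lies 28.2 kcal/mol under the calculated value.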